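Look at the two molecules as drawn, the propanoyl member `CCC(=O)/[CH:9]=[CH:5]\[CH2:4][O:7][C:2]#[N:1]` and the isopropoxy member `CC(C)O/[CH:9]=[CH:5]\[CH2:4][O:7][C:2]#[N:1]`. In both, O7 links the cyano carbon C2 to the methylene carbon C4, C4 is bonded to C5, and C5 carries a double bond to C9. What differs? You find it on C9: a propanoyl group, bound through its carbonyl carbon, in one member, and an isopropoxy group, bound through its oxygen, in the other.

And where does that group sit relative to the reacting atoms? Here is the step as drawn: `CCC(=O)/[CH:9]=[CH:5]\[CH2:4][O:7][C:2]#[N:1]>>CCC(=O)[C@H:9]([CH:5]=[CH2:4])[N:1]=[C:2]=[O:7]`. You can see that N1-C9 forms and O7-C4 breaks, while C4-C5 and C2-O7 rise to double bonds, N1-C2 drops from a triple to a double bond and C5-C9 drops to a single bond. The cyanate has become an isocyanate, so the changed group sits on an atom that gains a bond.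

What might you guess from the structures alone? The forecaster reasoned that an isopropoxy group would donate through its oxygen lone pair and would stabilize positive charge developing at C9. The forecaster reasoned that a propanoyl carbonyl would pull electron density out of the alkene and would destabilize that charge. It argued that the propanoyl member should also give up its ground-state conjugation as C9 pyramidalizes. The forecaster expected the isopropoxy member to have the lower barrier, and it also guessed the size of the gap.

Unless something else is named, an energy here is an electronic energy at ωB97M-V/def2-TZVP on geometries from B3LYP-D3(BJ)/def2-SVP in the gas phase and a barrier is counted from the reactant at its lowest located minimum. The blind forecast that the isopropoxy member would have the lower barrier holds: the barrier in electronic energy above the reactant at its lowest located minimum at ωB97M-V/def2-TZVP//B3LYP-D3(BJ)/def2-SVP in the gas phase for the propanoyl member, 20.4 kcal/mol, is higher than that for the isopropoxy member, 13.1 kcal/mol. On the size of the gap, the blind forecast of 5.0 kcal/mol for the gap by which the isopropoxy member would lie below the other, both barriers taken in electronic energy above the reactant at its lowest located minimum at ωB97M-V/def2-TZVP//B3LYP-D3(BJ)/def2-SVP in the gas phase, came out 2.3 kcal/mol too small. Now set the two members side by side: the barrier in electronic energy above the reactant at its lowest located minimum at ωB97M-V/def2-TZVP//B3LYP-D3(BJ)/def2-SVP in the gas phase of the propanoyl member lies 7.3 kcal/mol above that of the isopropoxy member.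

Turn to the transition states, and take the bonds one at a time. The bond orders are of Wiberg's kind, in the IAO basis, at B3LYP-D3(BJ)/def2-SVP. The changed group sits on C9. The next bond to ask about is N1-C9. In the optimised structures, N1-C9 at the transition state of the isopropoxy member, 2.71 Å, is longer than that bond at the transition state of the propanoyl member, 2.41 Å. And the bond that breaks, O7-C4? The two members are about the same in the O7-C4 distance and the mean share of their change in bond order that the two forming and breaking bonds have made, all at the transition state.

Inside each member, how do the two bonds stand against each other? At the transition state of the isopropoxy member, N1-C9 is less advanced than O7-C4, and at the transition state of the propanoyl member, O7-C4 is further along than N1-C9. How evenly do they change? The synchronicity at the transition state of the isopropoxy member, 0.26, is smaller than that at the transition state of the propanoyl member, 0.45. Where on the path does the saddle point lie? In the calculation, the transition state is early in both members. And where does the step end? The reaction energy in electronic energy between the reactant and the product, each at its lowest located minimum at ωB97M-V/def2-TZVP//B3LYP-D3(BJ)/def2-SVP in the gas phase for the isopropoxy member, -23.0 kcal/mol, is higher than that for the propanoyl member, -25.9 kcal/mol.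

Does the N1-C9 distance go along with the barrier in this pair?

In this pair the lower barrier in electronic energy above the reactant at its lowest located minimum at ωB97M-V/def2-TZVP//B3LYP-D3(BJ)/def2-SVP in the gas phase goes with the longer N1-C9 distance at the transition state.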